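Note to self, start from the drawing. The whole step as labelled is `COC[C@H:2]1[C:5](=O)[CH:1]=[C:8]1c1ccccc1>>COC/[CH:2]=[C:8](/c1ccccc1)[CH:1]=[C:5]=O`. The reactant is a cyclobutenone, a four-membered carbon ring holding one ketone and one ring double bond. C5 is the carbonyl carbon. Its neighbours in the ring are C1, which carries only a hydrogen, and C2, the stereocentre, which carries a hydrogen and the methoxymethyl group. C8 carries the phenyl ring and is double-bonded to C1, so the phenyl ring stands directly on the alkene. C2 and C8 are singly bonded, which completes the ring as drawn.

What has to change? Go through both sides atom by atom. Reactant and product are isomers: no atom enters or leaves. In the product the only ring left is the phenyl ring, and the chain runs from the methoxymethyl group through C2 to C8, on to C1, and ends at C5 with its oxygen. So C5-C2 breaks. C5 stays bonded to C1 and keeps its oxygen, and C5-C1 rises to a double bond, which makes C1, C5 and the oxygen a ketene unit. C8-C2 rises to a double bond, and C1-C8 drops to a single bond. By the drawing, one bond breaks, none forms, and the other three only change order. The methoxymethyl chain stays whole from one side to the other, and the phenyl ring stays on C8. The product is a vinylketene, and C2 is no longer a stereocentre there. Its double bond has a defined geometry instead: as drawn, the methoxymethyl group and the phenyl ring stand on opposite sides of it, which puts the methoxymethyl group on the same side as the C1 arm.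

How high is the climb for this opening?

Energies are electronic, at B3LYP-D3(BJ)/def2-SVP; the barrier is counted from the minimum at the reactant end of the path; each number in a solvent rests on single points at the gas-phase geometries and is set against the gas phase; 0.5 kcal/mol or less counts as about the same. This ring opening comes with a barrier of 27.5 kcal/mol in the gas phase. For acetonitrile, the conductor-like model raises the barrier by 1.0 kcal/mol; SMD raises it by 1.3 kcal/mol. For toluene, the conductor-like model raises the barrier by 0.5 kcal/mol; SMD raises it by 1.1 kcal/mol: the first counts as about the same as in the gas phase. Between the two solvents in the conductor-like model the barrier differs by 0.5 kcal/mol, which counts as about the same. By charge is meant the IAO charge. The labelled atoms are C1, C2, C5 and C8, the carbons of the drawn ring: C5-C2 breaks, C5-C1 and C8-C2 each rise to a double bond, and C1-C8 drops to a single bond. The labelled atoms bear 0.19 e more charge, whatever its sign, at the transition state than at the reactant end of the path. In every 100 steps computed alike whose labelled atoms bear over 0.10 e more charge, signs aside, at the transition state, acetonitrile in the conductor-like model lowers the barrier in 64, raises it in 16 and leaves it about the same in 20: this step belongs to the 16 with the higher barrier; in SMD acetonitrile raises this step's barrier.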